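A: Look at the bridgeheads in `COC(=O)O[C@H]1C[C@@H:6]2[N:4]=[N:8][C@@:1]1(C)[N:2]=[N:5]2>>COC(=O)O[C@H]1C[CH:6]=[N:4][N:8]=[C:1]1C.[N:5]#[N:2]`. C1 carries a methyl group and is bonded to the ring carbon that holds the methyl carbonate group. C6 carries a hydrogen and is bonded to the ring methylene.

B: What joins the two bridgeheads?

A: Three bridges of two atoms each: N4 and N8, N2 and N5, and the two ring carbons.

B: And which bonds change?

A: C1-N2 breaks and N5-C6 breaks. N2-N5 rises to a triple bond and leaves as dinitrogen. C1-N8 rises to a double bond, C6-N4 rises to a double bond, and N4-N8 drops to a single bond. What stays is a six-membered ring. As drawn, from left to right, this step is a retro-Diels-Alder loss of dinitrogen from the bicyclic adduct of an azine and an alkene. The saddle point and the minima on both sides were optimised at B3LYP-D3(BJ)/def2-SVP, and every other level is a single point on those geometries.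

B: How high is the saddle point, and how far does that number differ from level to level?

A: Barriers are counted from the reactant at its lowest located minimum; unless something else is named they are given in electronic energy, in the gas phase, at B3LYP-D3(BJ)/def2-SVP. For this step the calculation gives a barrier of 8.5 kcal/mol in electronic energy above the reactant at its lowest located minimum at B3LYP-D3(BJ)/def2-SVP in the gas phase.

B: Take away the dispersion term and keep the basis set. What comes out?

A: That single point comes to a barrier of 8.3 kcal/mol in electronic energy above the reactant at its lowest located minimum at B3LYP/def2-SVP//B3LYP-D3(BJ)/def2-SVP in the gas phase.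

B: Now restore the dispersion term and change the basis set.

A: The loss of dinitrogen then stands at a barrier of 8.5 kcal/mol in electronic energy above the reactant at its lowest located minimum at B3LYP-D3(BJ)/6-31G(d)//B3LYP-D3(BJ)/def2-SVP in the gas phase.

B: And the two remaining levels?

A: One single point yields a barrier of 10.3 kcal/mol in electronic energy above the reactant at its lowest located minimum at M06-2X/def2-TZVP//B3LYP-D3(BJ)/def2-SVP in the gas phase. The other yields a barrier of 12.8 kcal/mol in electronic energy above the reactant at its lowest located minimum at ωB97X-D/def2-SVP//B3LYP-D3(BJ)/def2-SVP in the gas phase.

B: Now the reaction energies, taken in that order. What do the two products come to against the bicycle?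

A: The step starts the series with a -33.2 kcal/mol reaction energy in electronic energy between the separate, relaxed molecules of the two sides at B3LYP-D3(BJ)/def2-SVP in the gas phase. Next comes a -38.9 kcal/mol reaction energy in electronic energy between the separate, relaxed molecules of the two sides at B3LYP/def2-SVP//B3LYP-D3(BJ)/def2-SVP in the gas phase. The third entry is a -31.2 kcal/mol reaction energy in electronic energy between the separate, relaxed molecules of the two sides at B3LYP-D3(BJ)/6-31G(d)//B3LYP-D3(BJ)/def2-SVP in the gas phase. Then there is a -38.6 kcal/mol reaction energy in electronic energy between the separate, relaxed molecules of the two sides at M06-2X/def2-TZVP//B3LYP-D3(BJ)/def2-SVP in the gas phase. The series closes with a -32.4 kcal/mol reaction energy in electronic energy between the separate, relaxed molecules of the two sides at ωB97X-D/def2-SVP//B3LYP-D3(BJ)/def2-SVP in the gas phase.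

B: Back to the barrier. What does the dispersion term do to it?

A: At B3LYP-D3(BJ)/def2-SVP, in electronic energy, the D3(BJ) dispersion term moves the barrier, counted from the reactant at its lowest located minimum, by 0.2 kcal/mol, which counts as about the same.

B: And what are the shifts against the level of the geometry, in the order we used?

A: Going from B3LYP-D3(BJ)/def2-SVP to B3LYP-D3(BJ)/6-31G(d)//B3LYP-D3(BJ)/def2-SVP, in electronic energy in the gas phase, moves the barrier, counted from the reactant at its lowest located minimum, by 0.0 kcal/mol, which counts as about the same. Going from B3LYP-D3(BJ)/def2-SVP to M06-2X/def2-TZVP//B3LYP-D3(BJ)/def2-SVP, in electronic energy in the gas phase, raises the barrier, counted from the reactant at its lowest located minimum, by 1.8 kcal/mol.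

B: And the final level?

A: Going from B3LYP-D3(BJ)/def2-SVP to ωB97X-D/def2-SVP//B3LYP-D3(BJ)/def2-SVP, in electronic energy in the gas phase, raises the barrier, counted from the reactant at its lowest located minimum, by 4.3 kcal/mol.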